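`[CH:5]#[N+:2][NH-:8].O=[N+]([O-])[C:6]1=[CH:4]CCC1`

Look first at a ring of five atoms: this is where the new bonds close. Three of its atoms, C5, N2 and N8, come from one molecule, and two of them, C4 and C6, come from the other. Here are the two molecules. The chain of C5, N2 and N8 is `[CH:5]#[N+:2][NH-:8]`, and the molecule with the double bond is `O=[N+]([O-])[C:6]1=[CH:4]CCC1`. Read the chain from end to end: C5 carries one hydrogen and is drawn triple to N2, N2 carries the positive charge, and N8 carries one hydrogen and the negative charge. In the other molecule, C6 and C4 share the double bond. C6 bears the nitro group and C4 bears one hydrogen.

What can you do with two chain ends and two ring carbons? You can pair them in two ways, and that is the fork. Pair C5 with C4 and N8 with C6, and you have the nitro-bearing carbon at nitrogen path, `[CH:5]#[N+:2][NH-:8].O=[N+]([O-])[C:6]1=[CH:4]CCC1>>O=[N+]([O-])[C@:6]12CCC[C@H:4]1[CH:5]=[N:2][NH:8]2`. In this path C5-C4 forms and N8-C6 forms. Pair them the other way and you have the nitro-bearing carbon at carbon path, `[CH:5]#[N+:2][NH-:8].O=[N+]([O-])[C:6]1=[CH:4]CCC1>>O=[N+]([O-])[C@@:6]12CCC[C@@H:4]1[NH:8][N:2]=[CH:5]2`, where C5-C6 forms and N8-C4 forms. In both, C4-C6 drops to a single bond, and C5-N2 is drawn as a double bond in the product.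

Three questions are open now. How far have the new bonds come at each transition state? How high is each barrier? And does the calculation separate the two paths?

Before you read any progress in a bond, note the yardstick: bond orders are Wiberg bond orders in the IAO basis, at B3LYP-D3(BJ)/def2-SVP. Take the nitro-bearing carbon at nitrogen path. The optimised structure has 2.24 Å for C5-C4 and 2.51 Å for N8-C6 at the transition state of the nitro-bearing carbon at nitrogen path. How much of the change in bond order is done there? C5-C4 has made 29% of its change in bond order, and N8-C6 has made 16% of its change in bond order.

Now do the same for the nitro-bearing carbon at carbon path. The calculation finds 2.38 Å for C5-C6 and 2.29 Å for N8-C4 at the transition state of the nitro-bearing carbon at carbon path. And the bond orders? C5-C6 has made 21% of its change in bond order, and N8-C4 has made 26% of its change in bond order. Where does that place the two saddle points along their paths? The transition state is early in both paths.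

Now you can ask for energies. One convention serves for the rest of this case: unless the sentence names something else, read every energy as electronic energy at ωB97M-V/def2-TZVP on geometries from B3LYP-D3(BJ)/def2-SVP in the gas phase and every barrier as measured from the separated molecules. How high, then, is each barrier? The barrier in electronic energy above the separated molecules at ωB97M-V/def2-TZVP//B3LYP-D3(BJ)/def2-SVP in the gas phase on the nitro-bearing carbon at nitrogen path, 2.7 kcal/mol, and that on the nitro-bearing carbon at carbon path, 3.1 kcal/mol, are about the same. What is the gap between them? The barrier in electronic energy above the separated molecules at ωB97M-V/def2-TZVP//B3LYP-D3(BJ)/def2-SVP in the gas phase of the nitro-bearing carbon at carbon path and that of the nitro-bearing carbon at nitrogen path lie 0.4 kcal/mol apart, which counts as about the same. Does the calculation name a winner? The nitro-bearing carbon at nitrogen path and the nitro-bearing carbon at carbon path lie too close to name a winner.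

Turn now to the far end of each path, where the two products stand: `O=[N+]([O-])[C@]12CCC[C@H]1C=NN2` from the first pairing and `O=[N+]([O-])[C@]12C=NN[C@H]1CCC2` from the second. What energy comes out between each product and its starting molecules? The reaction energy in electronic energy between the separate, relaxed molecules of the two sides at ωB97M-V/def2-TZVP//B3LYP-D3(BJ)/def2-SVP in the gas phase on the nitro-bearing carbon at carbon path, -70.1 kcal/mol, is higher than that on the nitro-bearing carbon at nitrogen path, -73.6 kcal/mol.

Finally, take the two barriers again, with the energies that came along with the geometries. The barrier in electronic energy above the separated molecules at B3LYP-D3(BJ)/def2-SVP in the gas phase on the nitro-bearing carbon at carbon path, -0.2 kcal/mol, is higher than that on the nitro-bearing carbon at nitrogen path, -1.3 kcal/mol.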